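`CC(C)(C)[N+:4](=[CH2:7])[O-:6].CS[C:2]#[CH:8]>>CS[C:2]1=[CH:8][O:6][N:4](C(C)(C)C)[CH2:7]1`

`CC(C)(C)[N+:4](=[CH2:7])[O-:6].C[C:2]#[CH:8]>>CC(C)(C)[N:4]1[CH2:7][C:2](C)=[CH:8][O:6]1`

Read from left to right, both reactions drawn here are of one class: each is a 1,3-dipolar cycloaddition of a nitrone to an alkyne.

The nitrone is the same in both reactions: N4 carries a tert-butyl group and a formal positive charge, O6 is attached to N4 and carries a formal negative charge, and C7 is a methylene end joined to N4 by a double bond. The partner in each reaction is a terminal alkyne, with a hydrogen on C8 and a triple bond between C8 and C2. In both, two bonds form: C7-C2 and O6-C8. No bond breaks outright as drawn; C7-N4 drops to a single bond, and C2-C8 goes from triple to double. The one change is the group on C2. The methylthio member has a methylthio group there, attached through sulfur, and the methyl member has a methyl group there, attached through carbon. Either way, the group stands directly on an atom that gains a bond, and it stays on C2 in the product. Each product is a neutral five-membered ring of C2, C8, O6, N4 and C7, with the tert-butyl group on N4 and the hydrogen on C8.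

The numbers compared are electronic energies in the gas phase; a barrier means, for both members, the height above the separated molecules; no structure is optimised anew for either level: the geometries are those of B3LYP-D3(BJ)/def2-SVP; two barriers that lie 1.0 kcal/mol or less apart count as too close to call. At B3LYP-D3(BJ)/def2-SVP the calculation gives 5.4 kcal/mol for the methylthio member and 11.3 kcal/mol for the methyl member, a gap of 5.9 kcal/mol with the methylthio member as the lower. At ωB97M-V/def2-TZVP, the methylthio member has a barrier of 10.2 kcal/mol and the methyl member one of 16.2 kcal/mol, a gap of 6.0 kcal/mol with the methylthio member as the lower. Set against B3LYP-D3(BJ)/def2-SVP, ωB97M-V/def2-TZVP moves the methylthio member's barrier by +4.8 kcal/mol and the methyl member's by +4.9 kcal/mol; the gap, the methyl member's barrier less the methylthio member's, goes from +5.9 kcal/mol to +6.0 kcal/mol: a move of 0.1 kcal/mol. Taking the counted pairs of the class together, 258 pairs of 264 reactions, a single barrier moves by a median of 4.9 kcal/mol, the gap of a pair by a median of 0.5 kcal/mol, signs left aside; eight of ten gaps stay within 1.0 kcal/mol; of the 180 pairs whose gap is called at B3LYP-D3(BJ)/def2-SVP, the order at ωB97M-V/def2-TZVP is the same in 148, the reverse in 1 and too close to call in 31; this pair is one of those counted. With a further pair of the class in view, the gap at B3LYP-D3(BJ)/def2-SVP carries over to ωB97M-V/def2-TZVP as it is, within 1.0 kcal/mol in eight cases of ten; a single barrier is another matter: its median move, 4.9 kcal/mol, is at least twice the gap's, 0.5 kcal/mol; these numbers leave aside how near either level comes to the truth. The gap of this pair moves by 0.1 kcal/mol, which lies within the 1.0 kcal/mol that covers eight cases of ten; the methylthio member has the lower barrier at B3LYP-D3(BJ)/def2-SVP and at ωB97M-V/def2-TZVP alike: the order holds.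

How often such an estimate holds was counted on some computed cases of the class; for further cases it may hold less often.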